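Bonds to make and break in `Clc1cccc[c:7]1[S@@+:1]([CH2-:6])[CH2:2][CH3:8]>>Clc1cccc[c:7]1[S:1][CH3:6].[CH2:2]=[CH2:8]`: H8-C6 forms, H8-C8 breaks, C2-S1 breaks. That makes one bond formed and two broken, so here is what the drawing says. In the reactant `[CH2-:6][S@@+:1]([CH2:2][CH3:8])[c:7]1ccccc1Cl`, the sulfur S1 carries a formal plus charge and holds three carbons. C6 is the methylene carbon with the formal minus charge. C2 is the carbon of the ethyl group bound to S1. C7 is a ring carbon of the aryl group, and its neighbour in the ring bears the chlorine. C8 is the methyl end of the ethyl group, and H8 is one of its hydrogens.

On the right-hand side stand the sulfide `[CH3:6][S:1][c:7]1ccccc1Cl` and the alkene `[CH2:2]=[CH2:8]`. H8 has moved from C8 to C6, which is now a methyl carbon on S1. S1 keeps C6 and C7. C8-C2 rises to a double bond. The formal charges of the reactant are gone from the drawing.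

The step drawn here, read from left to right, is an alpha',beta elimination of a free sulfonium ylide over five centres, the ylide carbon taking the beta hydrogen, giving an alkene and a sulfide.

Two things stay open for me: the place of the transition state on the path, and the timing of the bond changes. Conventions for these notes come next. By bond order is meant the Wiberg bond order in the IAO basis, by charge the IAO charge. What follows is electronic energy at B3LYP-D3(BJ)/def2-SVP in the gas phase, with each barrier counted from the minimum at the reactant end of the path, wherever nothing else is named.

On the computed path, the atoms to look at are H8, between C8 and C6, along with the C2-S1 bond: 25% into the stretch of the path in which the bonds change, the electronic energy at B3LYP-D3(BJ)/def2-SVP in the gas phase stands at 5.9 kcal/mol above the minimum at the reactant end of the path; H8-C6 is 2.26 Å long (bond order 0.05), H8-C8 is 1.11 Å long (0.90), C2-S1 is 2.01 Å long (0.70).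

Where on this stretch does the transition state lie? The transition state is reached at 59% of the stretch of the path in which the bonds change. Early or late is judged here by the bond orders: on average the three forming and breaking bonds have come 38% of their way at the transition state (early under 40%, late over 60%), which makes it early; the place on the way, in per cent of the stretch, is a second measure. At that saddle point, five of the six named atoms form a ring: C6, S1, C2, C8 and H8, with C7 outside it. The calculation puts the climb to it at a 12.8 kcal/mol barrier in electronic energy above the minimum at the reactant end of the path at B3LYP-D3(BJ)/def2-SVP in the gas phase. Right beside it comes a 21.3 kcal/mol barrier in electronic energy above the minimum at the reactant end of the path at ωB97M-V/def2-TZVP//B3LYP-D3(BJ)/def2-SVP in the gas phase.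

Now the timing. Do H8-C8 and H8-C6 change together or one after the other? Along the path H8-C8 and H8-C6 change together. In numbers, H8-C6 has made half of its change by 65% of the stretch of the path in which the bonds change, and H8-C8 has made half of its change by 65% of that stretch.

And how does C2-S1 stand at the transition state? At the transition state, C2-S1 is further along than H8-C6. For this bond, C2-S1 has made half of its change by 56% of the stretch of the path in which the bonds change. The path has a single stage.

Back on the computed path, look again at H8, now with C6 and C8 on either side, and at C2-S1: 76% into the stretch of the path in which the bonds change, the electronic energy at B3LYP-D3(BJ)/def2-SVP in the gas phase stands at 5.6 kcal/mol below the minimum at the reactant end of the path; H8-C6 is 1.13 Å long (bond order 0.83), H8-C8 is 1.77 Å long (0.12), C2-S1 is 2.44 Å long (0.17).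

At 76% of that stretch the path is not yet at its end: the energy there lies 27.4 kcal/mol above the minimum at the product end of the path. The calculation assigns the step a -33.0 kcal/mol reaction energy in electronic energy between the minima at the two ends of the path at B3LYP-D3(BJ)/def2-SVP in the gas phase.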